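The forecaster had the structures, the bonds that change, the level and the medium, and it had no number of the calculation. On the page stands this reaction: `COC[NH2+:7][BH3-:3].C/[N:5]=[CH:8]/CC(F)F>>COC[NH:7][BH2:3].C[NH:5][CH2:8]CC(F)F`. As drawn, from left to right, this step is a transfer of two hydrogens from an amine borane to an imine. Partner A is `[BH3-:3][NH2+:7]COC`, which bears H7, B3, H3 and N7, and partner B is `C/[N:5]=[CH:8]/CC(F)F`, which bears N5 and C8.

The drawing alone settles the connections. N7 carries H7 and is bonded to B3, and B3 carries H3. N5 bears a methyl group and is doubly bonded to C8, and C8 bears the difluoroethyl group. H7-N5 and H3-C8 form, while H7-N7 and B3-H3 break. Three things have to be known: how high the climb is, how long the forming bonds are at the saddle point, and how far along that point stands.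

What could be said from the structures alone? The forecaster reasoned that partner A carried hydrogens of opposite partial charge and that the double bond of partner B was polarised in the complementary sense. It reasoned that the two transfers should reinforce each other. The forecaster expected the difluoroethyl group to make C8 a better acceptor for H3, and it expected the methyl group to keep N5 basic enough to take up H7. The forecaster reasoned that the free-energy barrier should also carry the cost of bringing two molecules together. The forecaster judged the transfer of H3 to C8 to be the more advanced and demanding motion. It expected H7 to stay closer to N7 at the saddle point, with its transfer trailing slightly. Both new bonds should be only partly made at that point, so the forecaster concluded that the transition state would stand central between reactant and product.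

The calculation has its own terms. The level is ωB97M-V/def2-TZVP//B3LYP-D3(BJ)/def2-SVP in the gas phase, the energies are given in free energy (low modes after Grimme, 1 M) and a barrier is counted from the separated molecules, unless something else is named. What does bending the two molecules cost, and what does their contact pay back? The 27.0 kcal/mol of electronic energy to distort partner A, the 9.8 kcal/mol of electronic energy to distort partner B and the electronic interaction energy of -31.4 kcal/mol between them add up to the barrier of 5.4 kcal/mol in electronic energy above the separated molecules at B3LYP-D3(BJ)/def2-SVP in the gas phase. Which pair of frontier orbitals stands closer in energy? The gap from the HOMO of partner B to the LUMO of partner A at B3LYP-D3(BJ)/def2-SVP, 7.7 eV, is larger than the gap from the HOMO of partner A to the LUMO of partner B at B3LYP-D3(BJ)/def2-SVP, 6.8 eV. What remains is the full height of the climb, and the calculation gives a 23.8 kcal/mol barrier above the separated molecules, in free energy (low modes after Grimme, 1 M) at ωB97M-V/def2-TZVP//B3LYP-D3(BJ)/def2-SVP in the gas phase. The blind forecast of 22.0 kcal/mol for the barrier in free energy (low modes after Grimme, 1 M) above the separated molecules at ωB97M-V/def2-TZVP//B3LYP-D3(BJ)/def2-SVP in the gas phase was 1.8 kcal/mol too low, which counts as a hit. And where does the step end? Past the saddle point comes a -25.5 kcal/mol reaction energy between the separate, relaxed molecules of the two sides, in free energy (low modes after Grimme, 1 M) at ωB97M-V/def2-TZVP//B3LYP-D3(BJ)/def2-SVP in the gas phase.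

The saddle point needs a look bond by bond. Take the bond on the receiving nitrogen. The computed path has H7-N5 at 1.02 Å at the product end of the path and H7-N5 at 1.36 Å at the transition state. The forecast of 1.35 Å for H7-N5 was 0.01 Å too short, which counts as a hit. Next, the bond on the receiving carbon. Here the optimised structures have H3-C8 at 1.11 Å at the product end of the path and H3-C8 at 1.55 Å at the transition state. The forecast of 1.42 Å for H3-C8 was 0.13 Å too short.

What about the bonds being given up? On nitrogen the path shows H7-N7 at 1.04 Å at the reactant end of the path and H7-N7 at 1.23 Å at the transition state. On boron it shows B3-H3 at 1.23 Å at the reactant end of the path and B3-H3 at 1.35 Å at the transition state.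

Lengths leave a question open: how far has each bond come? That needs a measure. Charges are IAO charges and bond orders are Wiberg bond orders in the IAO basis, at B3LYP-D3(BJ)/def2-SVP. The forming bonds show an H7-N5 bond order of 0.39 at the transition state and an H3-C8 bond order of 0.31. The breaking bonds show an H7-N7 bond order of 0.50 and a B3-H3 bond order of 0.62. Beside these stand a C8-N5 bond order of 1.47 and a B3-N7 bond order of 0.92. H7-N5 has covered 36% of the way to its product bond order, and H3-C8 has covered 33% of the way to its product bond order. On the breaking side, H7-N7 has covered 37% of the way to its product bond order, and B3-H3 has covered 37% of the way to its product bond order. The four forming and breaking bonds have made 36% of their change in bond order on average. The structure carries a synchronicity of 0.98 at the transition state, and at the transition state, H7-N5, H3-C8, H7-N7 and B3-H3 are about equally far along. The forecaster's guess that the transfer of H3 to C8 would be the more advanced does not hold. What kind of path is this? The path runs in one stage, and along the path H7-N5 and H3-C8 change together. Where, then, does the saddle point stand? The blind forecast that the transition state would be central does not hold: the saddle point is early.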